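`c1c(Cl)c[c:10]([Cl:9])[c:4]([cH:5]1)-[c:2]1[cH:3]c(-c2ccc(cc2)Cl)nc(Br)[c:7]1[C:8]#N`

The groups beside the moving bond come first, and that bond is C2-C4, which joins a pyridine ring to a dichlorophenyl ring. `c1c(Cl)c[c:10]([Cl:9])[c:4]([cH:5]1)-[c:2]1[cH:3]c(-c2ccc(cc2)Cl)nc(Br)[c:7]1[C:8]#N` Of the four atoms beside the axis, C7 bears a cyano group, C3 bears a hydrogen, C10 bears a chlorine and C5 bears a hydrogen. The pyridine ring also carries a bromine on the carbon bonded to C7 and a chlorophenyl group on the carbon bonded to C3, while the second chlorine of the dichlorophenyl ring sits opposite C4. No bond forms or breaks: this is the passage of two joined aromatic rings through a common plane. In the flat form C7 lines up with C5, and C3 with C10. A neural network potential named OrbMol v2 provided both energies and geometries. The exam question has two parts: how high is the barrier to this passage, and how far are the rings turned at the start?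

The forecaster noted that this passage set the cyano group against the hydrogen on C5 and the hydrogen on C3 against the chlorine on C10. This arrangement kept the two bulky groups on opposite sides, and the forecaster took the barrier to be moderate, with the rings not locked. Two contacts still had to be squeezed at once, and chlorine against hydrogen was judged the harder, while the slender cyano group still brought its attached carbon near the hydrogen on C5. The bromine next to C7 was thought to push the cyano group toward the phenyl ring and stiffen that contact a little. Some relief was expected from widened angles and a bent cyano group, and the flat form was credited with some conjugation between the rings. For the start, the forecaster reasoned that the two ortho substituents held the rings well twisted but short of perpendicular, as some conjugation remained and one side of each ring lay open.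

The answer takes the geometry first and the energy after it. The potential mimics ωB97M-V in def2-TZVPD. At the transition state the twist of one ring against the other comes to 1°; it is about 60° in the form it leaves and about 60° in the form it reaches. The torsion C7-C2-C4-C10 measures -179° in the transition structure. C2-C4 moves from 1.48 Å through 1.51 Å in the transition state to 1.48 Å. The angle C3-C2-C4 keeps the value 121° from start to end. The contacts come next, one on each edge of the passage. Where C7 passes C5, the nearest approach is C8···H5 at 2.04 Å. Where C3 passes C10, H3···Cl9 closes to 2.20 Å at the transition state. The energy follows. Counting starts at the first minimum, in gas-phase electronic energy. The passage costs a climb of 13.8 kcal/mol to the saddle point. The barrier rests on one initial conformer. The end minus the start comes to 0.3 kcal/mol, and the two count as level. The verdicts end the answer. The guess of 9.0 kcal/mol for the barrier lay 4.8 kcal/mol too low. The guess for the twist at the start, 62°, lay about 2° too wide. The passage with C7 facing C10 was not computed.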